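The forecaster had the drawn structures, the list of bonds that change, and the method and medium to be used. It had no energy, no distance and no bond order from the calculation. The step it looked at is `C[C:9](=[C:4](O)O)[CH:8](N)[CH2:5][CH3:7]>>C/[C:9]([CH:4](O)O)=[CH:8]\N.[CH2:7]=[CH2:5]`.

Read off the drawing, the reactant `[CH3:7][CH2:5][CH:8](N)[C:9](C)=[C:4](O)O` has a double bond from C9 to C4, and C4 bears two hydroxyl groups. C9 also bears a methyl group and is bonded to C8, which bears the amino group and an ethyl group made of C5 and C7. H7 is one of the hydrogens on C7. On the product side there are two molecules, `C/[C:9](=[CH:8]\N)[CH:4](O)O` and `[CH2:7]=[CH2:5]`. Between the two pictures C4-H7 forms, C7-H7 breaks and C8-C5 breaks. C5-C7 rises to a double bond, C8-C9 rises to a double bond, and C4-C9 drops to a single bond. The six reacting atoms close a ring at the transition state.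

The forecaster reasoned that a fragmentation of this type in a plain alkene would cost a great deal, because two strong bonds are given up while the new ones are only partly made. It expected the substituents to help. The forecaster thought the amino group would steady C8 as C8-C5 stretches, and that it would also stabilise the new double bond of the product and pull the transition state down with it. The forecaster argued that the two hydroxyl groups should make C4 a good place for H7 to land. The forecaster concluded that the barrier should lie well under that of the plain alkene case.

On geometry, the forecaster pictured a hydrogen transfer in which all the bonds change fairly evenly. It expected H7 to sit roughly between its two carbons, and it expected H7 to be slightly closer to C7. The forming bond to C4 should then be a little longer than the breaking bond to C7. The forecaster judged that the transition state would be central between the two sides.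

Now to the calculation, geometry first. At the saddle point it gives C4-H7 at 1.44 Å and C7-H7 at 1.33 Å and C8-C5 at 2.29 Å at the transition state. On the two bonds to H7: C7-H7 at the transition state, 1.33 Å, is shorter than C4-H7, 1.44 Å.

A word on how bonding is counted here: the bond orders are of Wiberg's kind, in the IAO basis and the charges are IAO charges, at B3LYP-D3(BJ)/def2-SVP on the data set's geometries. The three forming and breaking bonds come out with a C4-H7 bond order of 0.39 at the transition state, a C7-H7 bond order of 0.52 and a C8-C5 bond order of 0.37. As shares of the change: C4-H7 has made 43% of its change in bond order, and C7-H7 has made 46% of its change in bond order. For the carbon-carbon bond that breaks, C8-C5 has made 62% of its change in bond order. On that bond and the breaking bond to hydrogen: C8-C5 is further along than C7-H7 at the transition state. Over all three, on average the three forming and breaking bonds stand at 50% of their change in bond order at the transition state. The calculation also gives a synchronicity of 0.88 at the transition state. The three bonds of the carbon frame that change character show a C5-C7 bond order of 1.39 at the transition state, a C8-C9 bond order of 1.40 and a C4-C9 bond order of 1.26. For the hydrogen and the carbon that receives it, the calculation gives H7 with a charge of 0.10 e and C4 with a charge of 0.31 e.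

The energies need their convention stated: barriers are counted from the reactant as the data set optimised it on its own; unless something else is named they are given in electronic energy, in the gas phase, at B3LYP-D3/TZVP. The energies are the RGD1 data set's own, at B3LYP-D3/TZVP; the set assigned the saddle point to this reaction with a trained classifier and reports no path followed from it at a DFT level; bond orders and charges are ours, at B3LYP-D3(BJ)/def2-SVP on the data set's geometries. For the fragmentation the calculation gives a barrier in electronic energy at B3LYP-D3/TZVP in the gas phase (above the reactant as the data set optimised it on its own) that comes to 67.3 kcal/mol. The two sides are separated by a reaction energy of 29.3 kcal/mol in electronic energy at B3LYP-D3/TZVP in the gas phase (between the molecules of the two sides, each as the data set optimised it on its own). For the way back, ethylene adding to the other product, the calculation gives a reverse barrier in electronic energy at B3LYP-D3/TZVP in the gas phase (above the separate products, each as the data set optimised it on its own) that comes to 37.9 kcal/mol.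

That leaves the four items to be checked one by one. On the forming bond to hydrogen: the blind forecast of 1.42 Å for C4-H7 at the transition state came out 0.02 Å too short, which counts as a hit. On the breaking bond to hydrogen: the forecast of 1.38 Å for C7-H7 came out 0.05 Å too long, which counts as a hit. On the look of the transition state: the blind forecast that the transition state would be central holds: this is a central transition state. On the energy: the blind forecast of 46.0 kcal/mol for the barrier in electronic energy at B3LYP-D3/TZVP in the gas phase (above the reactant as the data set optimised it on its own) came out 21.3 kcal/mol too low.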